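We start at the board with the reactant side as drawn: a carboxylic acid whose neighbouring carbon bears a methyl group and an ether oxygen, and beyond that oxygen a carbon holding an amino group and an ethyl group. Here is the whole change: `CC(O[CH:3]([NH2:2])[CH2:5]C)[C:7](O)=[O:6]>>[H]/[N:2]=[CH:3]/OC(C)[C:7](O)([OH:6])[CH2:5]C`. Two bonds form, C5-C7 and O6-H2, and two break, C3-C5 and N2-H2; the reacting atoms close a ring of six at the transition state.

The IAO charges on the named atoms, at B3LYP-D3(BJ)/def2-SVP, in e, each at the reactant end of the path, at the transition state and at the product end: C5 -0.26, -0.42, -0.25; C3 0.20, 0.27, 0.24; N2 -0.55, -0.43, -0.49; H2 0.24, 0.29, 0.33; O6 -0.45, -0.57, -0.57; C7 0.51, 0.44, 0.41.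

C5 is the methylene carbon of the ethyl group, the carbon that leaves C3 and ends up on the acid carbon C7. For this atom the calculation shows that at the transition state C5 is more negative than at the reactant end of the path, by 0.16 e, and than at the product end, by 0.17 e. N2 is the nitrogen of the amino group, drawn as an imine nitrogen on the product side, and among the named atoms N2 has become more positive by 0.12 e on the way to the transition state, more than any other. Signs left aside, there is more charge on the named atoms at the transition state than at the reactant end of the path or at the product end.

Again reactant end, transition state, product end of the path: the Wiberg orders (IAO basis, at B3LYP-D3(BJ)/def2-SVP) of the bonds that change: C5-C7 0.00, 0.46, 0.96; O6-H2 0.02, 0.17, 0.73; C3-C5 0.98, 0.27, 0.00; N2-H2 0.90, 0.72, 0.14; C3-N2 1.04, 1.42, 1.80; C7-O6 1.78, 1.42, 0.99.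

The bond C3-C5 ties the ethyl group to the carbon between the nitrogen and the ether oxygen, and O6-H2 is the bond from the carbonyl oxygen to the amine hydrogen. In the computed path, among the bonds that form or break the one furthest along at the transition state is C3-C5, which breaks, at 72% of its change in bond order; the one least far along is O6-H2, which forms, at 21%. The Wiberg orders of an atom's own changing bonds, summed at the reactant end of the path, then at the transition state, then at the product end: C5 (C5-C7 and C3-C5): 0.98, 0.73, 0.96, with its lowest value at the transition state; N2 (N2-H2 and C3-N2): 1.94, 2.14, 1.94, with its highest value at the transition state. Where a labelled atom with two or more changing bonds is more negative at the transition state than at either end of the path, the sum of these bonds' orders is lowest at the transition state, by 0.10 or more against both ends, in 95 of every 100 such atoms in the steps computed for this set as this one was, neither lowest nor highest by that much in 5, and highest in 0; C5 belongs to the 95 with the lowest sum at the transition state.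

For this shift of the ethyl group with the hydrogen H2 we get a barrier of 70.6 kcal/mol in electronic energy above the minimum at the reactant end of the path at ωB97M-V/def2-TZVP//B3LYP-D3(BJ)/def2-SVP in the gas phase.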